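Four bonds change in `COc1cccc(/[C:7](=[N:8]\C)[N:4]=[N+:1]=[N-:3])c1>>COc1cccc(-[c:7]2[n:8](C)[n:3][n:1][n:4]2)c1`, with the new ring read in its Kekulé form: N8-N3 is the new bond, while C7-N4, N8-C7 and N4-N1 remain in place and change their order. In the reactant, C7 carries the aryl ring with its methoxy group, a double bond to N8 and the azide chain through N4. N8 carries the methyl group, the formal positive charge stands on N1, and the formal negative charge stands on N3. The new bond joins N3, the end of that chain, to N8, and the product as drawn has a ring of five atoms: C7, N8, N3, N1 and N4. Its drawing carries no formal charges. The step drawn here, read from left to right, is an azide-tetrazole ring closure.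

The saddle point of this step and the minima on both sides were optimised at B3LYP-D3(BJ)/def2-SVP, and every other level discussed here is a single point on those geometries. This discussion concerns that saddle point and makes no ranking of the levels. Three questions are open. How high is the barrier at the level of the optimisation? What do the other levels give for the barrier and for the energy of the whole step? How large is each difference from the level of the optimisation?

What follows is electronic energy at B3LYP-D3(BJ)/def2-SVP in the gas phase wherever nothing else is named, with each barrier counted from the reactant at its lowest located minimum. For the saddle point as optimised, the calculation starts from a barrier in electronic energy above the reactant at its lowest located minimum at B3LYP-D3(BJ)/def2-SVP in the gas phase that comes to 13.4 kcal/mol. The opening single point brings in a second functional on the same basis set and returns a barrier in electronic energy above the reactant at its lowest located minimum at PBE0-D3(BJ)/def2-SVP//B3LYP-D3(BJ)/def2-SVP in the gas phase that comes to 13.9 kcal/mol. The next keeps that functional, changes the basis set and gives a barrier in electronic energy above the reactant at its lowest located minimum at PBE0-D3(BJ)/def2-TZVP//B3LYP-D3(BJ)/def2-SVP in the gas phase that comes to 14.2 kcal/mol. A third functional, back on the basis set of the optimisation, yields a barrier in electronic energy above the reactant at its lowest located minimum at ωB97X-D/def2-SVP//B3LYP-D3(BJ)/def2-SVP in the gas phase that comes to 14.6 kcal/mol. The remaining single point differs from the optimisation in functional and in basis set, and it gives a barrier in electronic energy above the reactant at its lowest located minimum at M06-2X/def2-TZVP//B3LYP-D3(BJ)/def2-SVP in the gas phase that comes to 17.0 kcal/mol.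

The energy of the whole step comes next, with the levels in the same sequence. From the reactant to the product, the starting figure is a reaction energy in electronic energy between the separate, relaxed molecules of the two sides at B3LYP-D3(BJ)/def2-SVP in the gas phase that comes to -18.7 kcal/mol. The second functional on the same basis set gives a reaction energy in electronic energy between the separate, relaxed molecules of the two sides at PBE0-D3(BJ)/def2-SVP//B3LYP-D3(BJ)/def2-SVP in the gas phase that comes to -23.6 kcal/mol. With its other basis set, the calculation returns a reaction energy in electronic energy between the separate, relaxed molecules of the two sides at PBE0-D3(BJ)/def2-TZVP//B3LYP-D3(BJ)/def2-SVP in the gas phase that comes to -23.4 kcal/mol. The third functional yields a reaction energy in electronic energy between the separate, relaxed molecules of the two sides at ωB97X-D/def2-SVP//B3LYP-D3(BJ)/def2-SVP in the gas phase that comes to -23.9 kcal/mol. The last single point gives a reaction energy in electronic energy between the separate, relaxed molecules of the two sides at M06-2X/def2-TZVP//B3LYP-D3(BJ)/def2-SVP in the gas phase that comes to -21.3 kcal/mol.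

What remains is the size of each difference in the barrier, again in the same sequence. For the second functional, in electronic energy in the gas phase, the change from B3LYP-D3(BJ)/def2-SVP to PBE0-D3(BJ)/def2-SVP//B3LYP-D3(BJ)/def2-SVP moves the barrier, counted from the reactant at its lowest located minimum, by 0.5 kcal/mol, which counts as about the same. For that functional on its other basis set, in electronic energy in the gas phase, the change from B3LYP-D3(BJ)/def2-SVP to PBE0-D3(BJ)/def2-TZVP//B3LYP-D3(BJ)/def2-SVP moves the barrier, counted from the reactant at its lowest located minimum, by 0.8 kcal/mol, which counts as about the same. For the third functional, in electronic energy in the gas phase, the change from B3LYP-D3(BJ)/def2-SVP to ωB97X-D/def2-SVP//B3LYP-D3(BJ)/def2-SVP raises the barrier, counted from the reactant at its lowest located minimum, by 1.2 kcal/mol. For the single point that differs in both respects, in electronic energy in the gas phase, the change from B3LYP-D3(BJ)/def2-SVP to M06-2X/def2-TZVP//B3LYP-D3(BJ)/def2-SVP raises the barrier, counted from the reactant at its lowest located minimum, by 3.7 kcal/mol.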